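How high is the barrier of the step drawn here, and what shape does the complex pass through on the way over it?

`[Pd+:5](<-[OH:2][B-:1]1([c:3]2ccc(F)cc2)OCCO1)([c:6]1c(N(C)C)ccc(c1)N1C(N(CC1=O)Cc1ccccc1)=S)<-[P:4](C)(C(C)(C)C)C(C)(C)C>>[Pd:5]([c:6]1c(N(C)C)ccc(c1)N1C(=S)N(Cc2ccccc2)CC1=O)(<-[OH:2][B:1]1OCCO1)(<-[P:4](C)(C(C)(C)C)C(C)(C)C)[c:3]1ccc(cc1)F`

The source of both energies and geometries is OrbMol v2 (a neural network potential).

An exam answer begins by reading the drawing atom by atom, and the labels give the order of that reading. The step is an aryl transfer from boron to palladium (a transmetalation).

Pd5 carries a positive charge and holds the aryl carbon C6, the phosphorus P4 and the oxygen O2. The ring of C6 bears a dimethylamino group on a neighbouring carbon, and further round it bears a thiohydantoin ring attached through nitrogen, whose other nitrogen carries a benzyl group. The phosphine is di-tert-butylmethylphosphine, bound through P4. O2 is a hydroxy oxygen that links Pd5 to B1, the negatively charged boron. B1 also holds both oxygens of an ethylene glycol ring and C3, the ipso carbon of a para-fluorophenyl group. That group is the traveller. In the end form the drawing places it on palladium, while boron keeps O2 and the glycol ring, both charges are gone, and O2 still links the metal to boron.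

Only this step of the coupling was computed, starting from the bound boronate.

The drawing leaves several questions open. Where does C3 lie relative to the metal before the step begins? C3 already touches Pd5 at the start, though the drawing shows no bond between the two. What becomes of the bonds at C3 over the step? The bond Pd5-C3 is completed, and C3-B1 is lost. What arrangement does Pd5 hold at the top of the path? Around Pd5, C3 faces P4 and O2 faces C6 in the transition state. In the form it leaves the angle C6-Pd5-C3 is 104°, at the saddle point 92°, in the form it reaches 88°. How far has C3 travelled by then? At the saddle point Pd5-C3 reads 2.16 Å; it is 2.43 Å in the form it leaves and 2.06 Å in the form it reaches. C3-B1 is 1.63 Å in the form it leaves and 2.01 Å at the transition state. What do the other bonds at the metal do along the way? Pd5-P4 passes from 2.28 Å in the form it leaves to 2.33 Å at the saddle and to 2.39 Å in the form it reaches. Pd5-O2 moves from 2.14 Å in the form it leaves to 2.19 Å at the saddle point. Pd5-C6 goes from 1.99 Å through 1.99 Å in the transition state to 1.98 Å. The angle C6-Pd5-O2 goes from 169° in the form it leaves to 163° in the transition structure and to 169° in the form it reaches.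

The potential stands in for ωB97M-V/def2-TZVPD.

What energies go with these shapes?

Counting starts at the starting form, with gas-phase electronic energy.

The forward step has a barrier of 12.2 kcal/mol.

The path began from one starting conformer.

The end lies 1.0 kcal/mol above the start. The profile also carries 11.2 kcal/mol for the reverse step.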